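Notes to self on `C=[C:6]=[C:4](C)[C:3](=[O:2])[O:1]N>>C=[C:6]([O:1]N)[C:4](C)=[C:3]=[O:2]`. Start from the drawing of the reactant `C=[C:6]=[C:4](C)[C:3](=[O:2])[O:1]N`. C3 is the carbonyl carbon of an ester-type group: double bond to O2, single bond to O1, and O1 carries an amino group. C4 sits next to C3, bears a methyl group, and is one end of an allene. C6 is the central allene carbon, with a terminal methylene on its other side.

In the product `C=[C:6]([O:1]N)[C:4](C)=[C:3]=[O:2]` the aminooxy group has moved. O1-C6 forms and C3-O1 breaks. C4-C6 drops to a single bond and C3-C4 rises to a double bond, so C3 ends up as the middle carbon of a ketene, still tied to O2. The terminal methylene keeps its double bond to C6. At the saddle point four of the five labelled atoms, O1, C3, C4 and C6, make up a ring; O2 stays outside it.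

The saddle point and the minima on both sides were optimised at B3LYP-D3(BJ)/def2-SVP; the other levels are single points on those geometries. Questions to keep open: how high is the barrier for this shift at the geometry's own level? What does each of the other levels give for it, and for the reaction energy? What does the dispersion term do?

Convention for these notes: what follows is electronic energy at B3LYP-D3(BJ)/def2-SVP in the gas phase wherever nothing else is named, with each barrier counted from the minimum at the reactant end of the path.

Barriers, level by level: the barrier in electronic energy above the minimum at the reactant end of the path in the gas phase, always with the saddle point and the minima on both sides as optimised at B3LYP-D3(BJ)/def2-SVP, comes to 42.4 kcal/mol at B3LYP-D3(BJ)/def2-SVP, 43.0 kcal/mol at B3LYP/def2-SVP, 47.1 kcal/mol at M06-2X/def2-TZVP and 45.0 kcal/mol at ωB97M-V/def2-TZVP.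

Now the reaction energies. The geometry's own level yields a reaction energy in electronic energy between the minima at the two ends of the path at B3LYP-D3(BJ)/def2-SVP in the gas phase that comes to 5.8 kcal/mol. Leaving out the dispersion term, there is a reaction energy in electronic energy between the minima at the two ends of the path at B3LYP/def2-SVP//B3LYP-D3(BJ)/def2-SVP in the gas phase that comes to 6.5 kcal/mol. Next comes a reaction energy in electronic energy between the minima at the two ends of the path at M06-2X/def2-TZVP//B3LYP-D3(BJ)/def2-SVP in the gas phase that comes to 5.5 kcal/mol. The fourth entry is a reaction energy in electronic energy between the minima at the two ends of the path at ωB97M-V/def2-TZVP//B3LYP-D3(BJ)/def2-SVP in the gas phase that comes to 6.4 kcal/mol.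

Shifts in the barrier, same order. On dispersion: at B3LYP-D3(BJ)/def2-SVP, in electronic energy, the D3(BJ) dispersion term moves the barrier, counted from the minimum at the reactant end of the path, by 0.6 kcal/mol, which counts as about the same. Then, set against B3LYP-D3(BJ)/def2-SVP, M06-2X/def2-TZVP//B3LYP-D3(BJ)/def2-SVP raises the barrier, counted from the minimum at the reactant end of the path, by 4.7 kcal/mol, both in electronic energy in the gas phase. And finally, set against B3LYP-D3(BJ)/def2-SVP, ωB97M-V/def2-TZVP//B3LYP-D3(BJ)/def2-SVP raises the barrier, counted from the minimum at the reactant end of the path, by 2.5 kcal/mol, both in electronic energy in the gas phase.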